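Take the reaction as drawn and start with the groups on and beside the reacting atoms: `COc1ccccc1[C:6]1=[C:5](Cl)[C:8](=[O:1])[C:2](=[O:9])[O:3]1>>COc1ccccc1[C:6]([C:5](Cl)=[C:8]=[O:1])=[O:3].[C-:2]#[O+:9]`. As drawn, from left to right, this step is a loss of carbon monoxide from a furan-2,3-dione to an alpha-oxoketene.

What do you see at C6? A phenyl ring hangs on it, and that ring carries a methoxy group on the carbon next to the point of attachment. C6 is also bonded to the ring oxygen O3 and, by the ring's one carbon-carbon double bond, to C5. And C5? It bears a chlorine atom, and its other neighbour is C8. C8 and C2 stand side by side in the ring, and each is a carbonyl carbon: C8 holds O1, C2 holds O9. O3 links C2 back to C6, so the ring has five atoms: C6, C5, C8, C2 and O3. C2 bears nothing beyond its carbonyl oxygen and its two ring neighbours, C8 and O3.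

Which bonds must change to get from left to right? Two bonds break, and both are at C2: O3-C2 breaks and C2-C8 breaks. C2 and O9 leave as carbon monoxide, and C2-O9 rises to a triple bond.

What about the atoms left behind? The ring is gone, and an open chain stands in its place. O3-C6 rises to a double bond, so C6 now bears the aryl group and the carbonyl oxygen O3. C5-C6 drops to a single bond. C8-C5 rises to a double bond, so C5 holds its chlorine and C8 has double bonds to both C5 and O1.

Both barriers are electronic energies in the gas phase, counted from the reactant at its lowest located minimum, on geometries from B3LYP-D3(BJ)/def2-SVP. This step's barrier reads 33.5 kcal/mol at M06-2X/def2-TZVP and 31.7 kcal/mol at ωB97M-V/def2-TZVP, a move by -1.8 kcal/mol. Over 219 steps of the class, computed alike, that change has a median of -1.0 kcal/mol; its middle eight tenths run from -1.5 kcal/mol to -0.4 kcal/mol: this step lies under the lower end of that span. A next step of this class computed alike: its barrier at M06-2X/def2-TZVP plus the class's median, give or take 0.6 kcal/mol, is what to expect at ωB97M-V/def2-TZVP: it held in eight of ten or more of these steps. Held against this step: the sum, 32.5 kcal/mol, lies 0.8 kcal/mol from the barrier at ωB97M-V/def2-TZVP, 31.7 kcal/mol: outside the allowance.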